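Student: Can you walk me along this step, `CC(=O)N(C)C[C@@:5]1([N:3](C)C)[N:7]=[N:4]1>>CC(=O)N(C)C[C:5][N:3](C)C.[N:7]#[N:4]`, from its left side to its right side, and tell me what happens to the ring?

Tutor: Gladly, and we will take it slowly. Start at the reactant end of the path, at the minimum, with `CC(=O)N(C)C[C@@:5]1([N:3](C)C)[N:7]=[N:4]1` and every bond as drawn. Read the ring: C5, N7 and N4 make a three-membered ring, and N7 and N4 are joined to each other by a double bond. C5 is the only carbon in that ring. Outside the ring it carries two substituents. One is N3, which bears two methyl groups. The other is a methylene group, and that leads on to an amide nitrogen with a methyl group and an acetyl group on it. The amide end appears unchanged on the right of the arrow, so we can set it aside.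

Now read the right side, where there are two species. In `CC(=O)N(C)C[C:5][N:3](C)C`, C5 is bonded only to N3 and to the methylene carbon. In `[N:7]#[N:4]`, N7 and N4 stand alone, joined by a triple bond. Comparing the two sides, C5-N7 breaks and C5-N4 breaks. These are the two bonds to watch.

The step drawn here, read from left to right, is a loss of dinitrogen from a diazirine to a carbene.

Two conventions come in here. For the energies that come, barriers are counted from the minimum at the reactant end of the path; unless something else is named they are given in electronic energy, in the gas phase, at B3LYP-D3(BJ)/def2-SVP. Bond orders are Wiberg bond orders in the IAO basis. The path has a single stage.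

Now put your eye on C5-N7 and C5-N4: at 3% of the stretch of the path in which the bonds change the electronic energy at B3LYP-D3(BJ)/def2-SVP in the gas phase is 7.5 kcal/mol above the minimum at the reactant end of the path, with C5-N7 at 1.49 Å (bond order 0.94), C5-N4 at 1.65 Å (0.78).

Where does the transition state lie? The transition state comes at 23% of the stretch of the path in which the bonds change.

How high does it stand? The climb to it comes out as a 16.0 kcal/mol barrier in electronic energy above the minimum at the reactant end of the path at B3LYP-D3(BJ)/def2-SVP in the gas phase. Beside it stands an 18.9 kcal/mol barrier in electronic energy above the minimum at the reactant end of the path at ωB97M-V/def2-TZVP//B3LYP-D3(BJ)/def2-SVP in the gas phase.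

How far have C5-N7 and C5-N4 changed by then? The two breaking bonds have made 31% of their change in bond order at the transition state, on average: by that measure (under 40% early, over 60% late) it is early; where it lies on the way, in per cent of the stretch, is another measure.

Look again at C5-N7 and C5-N4: at 26% of the stretch of the path in which the bonds change the electronic energy at B3LYP-D3(BJ)/def2-SVP in the gas phase is 15.7 kcal/mol above the minimum at the reactant end of the path, with C5-N7 at 1.69 Å (bond order 0.71), C5-N4 at 2.01 Å (0.47).

The point at 26% of that stretch is not the path's end: its energy stands 32.5 kcal/mol above the minimum at the product end of the path. The step as drawn carries a -16.8 kcal/mol reaction energy in electronic energy between the minima at the two ends of the path at B3LYP-D3(BJ)/def2-SVP in the gas phase.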